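How high is the barrier of this step, and how far does the number differ from one level of theory to the next?

Let us begin with the drawing, `C[C@@H:5]1[O:7][C:2](=O)[CH2:1][CH:8]=[C:4]1Oc1ccccc1>>C/[CH:5]=[C:4](/Oc1ccccc1)[CH:8]=[CH2:1].O=[C:2]=[O:7]`, and look at what sits on each reacting atom. C5 carries a methyl group and a hydrogen, and it is joined to the ring oxygen O7. Its neighbour C4 carries the phenoxy group and is double-bonded to C8. C1 is a methylene carbon between C8 and C2, and C2 is the carbonyl carbon, which closes the ring through O7. The ring as drawn has six atoms.

Now compare the two sides. C1-C2 breaks, and C5-O7 breaks. C2 leaves with both of its oxygens as carbon dioxide, `O=[C:2]=[O:7]`, and O7-C2 rises to a double bond. In what remains, C1-C8 rises to a double bond, C4-C5 rises to a double bond, and C8-C4 drops to a single bond. That remainder is the open-chain diene `[CH2:1]=[CH:8]/[C:4](=[CH:5]\C)Oc1ccccc1`, with the phenoxy group still on C4 and the methyl group still on C5. The step drawn here, read from left to right, is a retro-hetero-Diels-Alder loss of carbon dioxide from a 3,6-dihydro-2-pyranone to a diene.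

The saddle point and the minima on both sides were optimised at B3LYP-D3(BJ)/def2-SVP in the gas phase, and each other level is a single point on those geometries. That leaves two open questions. How high is the saddle point at each level? And where do the two sides of the reaction lie relative to each other?

Barriers are counted from the reactant at its lowest located minimum; unless something else is named they are given in electronic energy, in the gas phase, at B3LYP-D3(BJ)/def2-SVP. At the level of the geometry itself, the calculation finds a barrier of 43.7 kcal/mol in electronic energy above the reactant at its lowest located minimum at B3LYP-D3(BJ)/def2-SVP in the gas phase. The first single point gives a barrier of 44.4 kcal/mol in electronic energy above the reactant at its lowest located minimum at B3LYP/6-31G(d)//B3LYP-D3(BJ)/def2-SVP in the gas phase. The second gives a barrier of 53.5 kcal/mol in electronic energy above the reactant at its lowest located minimum at M06-2X/6-31G(d)//B3LYP-D3(BJ)/def2-SVP in the gas phase. The third gives a barrier of 49.3 kcal/mol in electronic energy above the reactant at its lowest located minimum at PBE0-D3(BJ)/def2-SVP//B3LYP-D3(BJ)/def2-SVP in the gas phase.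

Now the two sides of the reaction, taken in the same order of levels. For the geometry's own level, the ring on the left and the diene with carbon dioxide on the right are separated by a reaction energy of 3.7 kcal/mol in electronic energy between the separate, relaxed molecules of the two sides at B3LYP-D3(BJ)/def2-SVP in the gas phase. The first single point yields a reaction energy of 0.6 kcal/mol in electronic energy between the separate, relaxed molecules of the two sides at B3LYP/6-31G(d)//B3LYP-D3(BJ)/def2-SVP in the gas phase. The second yields a reaction energy of 9.5 kcal/mol in electronic energy between the separate, relaxed molecules of the two sides at M06-2X/6-31G(d)//B3LYP-D3(BJ)/def2-SVP in the gas phase. The third yields a reaction energy of 10.4 kcal/mol in electronic energy between the separate, relaxed molecules of the two sides at PBE0-D3(BJ)/def2-SVP//B3LYP-D3(BJ)/def2-SVP in the gas phase.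

Last, set each barrier beside the one from the geometry's own level, again in the same order. For the first single point, going from B3LYP-D3(BJ)/def2-SVP to B3LYP/6-31G(d)//B3LYP-D3(BJ)/def2-SVP, in electronic energy in the gas phase, moves the barrier, counted from the reactant at its lowest located minimum, by 0.7 kcal/mol, which counts as about the same. For the second, going from B3LYP-D3(BJ)/def2-SVP to M06-2X/6-31G(d)//B3LYP-D3(BJ)/def2-SVP, in electronic energy in the gas phase, raises the barrier, counted from the reactant at its lowest located minimum, by 9.8 kcal/mol. For the third, going from B3LYP-D3(BJ)/def2-SVP to PBE0-D3(BJ)/def2-SVP//B3LYP-D3(BJ)/def2-SVP, in electronic energy in the gas phase, raises the barrier, counted from the reactant at its lowest located minimum, by 5.6 kcal/mol. Outside that comparison, ωB97M-V/def2-TZVP, which benchmarks usually find more accurate, gives this step a barrier of 51.4 kcal/mol and a reaction energy of +4.2 kcal/mol on the same geometries.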